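`C/C(=[C-:2]\N)[N@H+:8](N)[CH:7](C)C`

Two bonds have to change in this step: C7-C2 forms and C7-N8 breaks. Every other connection between heavy atoms stands in both drawings. The reaction as drawn is `C/C(=[C-:2]\N)[N@H+:8](N)[CH:7](C)C>>C/C(=[C:2](\N)[CH:7](C)C)[NH:8]N`.

On the left, C2 is an alkene carbon with a formal negative charge. It carries an amino group, and its double bond runs to the carbon that bears a methyl group and N8. N8 has a formal positive charge and four substituents: that same alkene carbon, a hydrogen, an amino group and C7. C7 is the central carbon of an isopropyl group, holding one hydrogen and two methyl groups. On the right, C7 stands on C2 with its hydrogen and its two methyl groups. N8 keeps its bond to the alkene carbon, its hydrogen and its amino group, and both formal charges are gone. The double bond stays between the same two carbons. C2 and N8 are both bonded to that one alkene carbon, so the isopropyl group moves between two atoms that are one carbon apart. The two formal charges sit on exactly the two atoms between which C7 changes partners.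

Four things are open. Where on the path does the transition state lie? How high is it? Do C7-C2 and C7-N8 change together or one after the other? And does the path run in one stage or in several? The drawings show only the two ends; the stretch between them comes from the calculation.

What follows is electronic energy at B3LYP-D3(BJ)/def2-SVP in the gas phase wherever nothing else is named, with each barrier counted from the minimum at the reactant end of the path. Charges are IAO charges and bond orders are Wiberg bond orders in the IAO basis.

The atom to watch is C7, with one contact to C2 and one to N8. Each of these contacts has a length and a bond order at every place on the path. At 27% of the stretch of the path in which the bonds change the electronic energy at B3LYP-D3(BJ)/def2-SVP in the gas phase is 35.9 kcal/mol above the minimum at the reactant end of the path, with C7-C2 at 2.49 Å (bond order 0.22), C7-N8 at 1.97 Å (0.55).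

The next place to look is the top of the profile, where the path turns over. The transition state lies at 38% of the stretch of the path in which the bonds change, and judged by how far the bond changes have come, the transition state is central. For the height of that saddle point, the calculation gives a 37.6 kcal/mol barrier in electronic energy above the minimum at the reactant end of the path at B3LYP-D3(BJ)/def2-SVP in the gas phase. Beside it stands a 43.9 kcal/mol barrier in electronic energy above the minimum at the reactant end of the path at ωB97M-V/def2-TZVP//B3LYP-D3(BJ)/def2-SVP in the gas phase.

The spacing of the two bonds along the stretch is the next matter. Each bond has its own mark there: C7-C2 reaches half of its change at 51% of the stretch of the path in which the bonds change, and C7-N8 reaches half of its change at 34% of that stretch. As for the profile as a whole, the path has a single stage.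

Beyond the saddle point, the same two contacts at C7 are the ones to look at. At 74% of the stretch of the path in which the bonds change the electronic energy at B3LYP-D3(BJ)/def2-SVP in the gas phase is 16.8 kcal/mol above the minimum at the reactant end of the path, with C7-C2 at 2.11 Å (bond order 0.75), C7-N8 at 2.41 Å (0.06).

At 74% of that stretch the path is not yet at its end: the energy there lies 73.5 kcal/mol above the minimum at the product end of the path. The step as a whole has a -56.7 kcal/mol reaction energy in electronic energy between the minima at the two ends of the path at B3LYP-D3(BJ)/def2-SVP in the gas phase.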